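Look at the drawing with me: `C=C1n2c3ccc4cc(ccc4c3c(c3c2c(C1(C)C)c(OC(C)(C)C#C)[c:4]c3OC[CH:2]=[CH2:7])=O)Br>>c12c(c3c4c(C(C)(C)C(=C)n4c1ccc1c2ccc(c1)Br)c([c:4]1c3OC[C@@H:2]1[CH2:7])OC(C)(C)C#C)=O`. What sits around the reacting atoms? C4 is the ring carbon with the unpaired electron, and each of its two ring neighbours carries an ether oxygen. On one side, the oxygen bears a carbon with two methyl groups and an alkyne. On the other side, the oxygen leads through a methylene group to C2, the inner alkene carbon, and C7 is the terminal carbon of that double bond.

What has to change? C4-C2 forms, C2-C7 turns into a single bond, and the product carries its unpaired electron on C7. The drawing shows an attack of an aryl radical on an allyl group that makes a five-membered ring.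

What would you expect from the structures alone? The forecaster reasoned that an aryl radical would be very reactive. The new single bond should be much stronger than the pi bond lost, so the transition state should come early. The short, flexible tether should bring the alkene over the radical orbital at a small cost. The forecaster expected a low electronic barrier, and it thought that freezing the rotors of the allyl arm would add some free energy. With an early transition state, the forming bond should be long.

So how long are the bonds at the saddle point? The computed structure has C4-C2 measuring 2.26 Å at the saddle. The forecast of 2.30 Å for C4-C2 came out 0.04 Å too long. What about the alkene bond? The geometries give C2-C7 of length 1.32 Å in the path's first minimum and C2-C7 at 1.35 Å at the saddle point. And the product? Its new ring has a C4-C2 distance of 1.51 Å at the path's end, next to C2-C7 at 1.49 Å in the path's last minimum.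

Now, how large is the barrier? For the energies, barriers count from the minimum on the reactant side, in gas-phase free energy (low modes after Grimme, at 298 K and 1 atm). The neural network potential OrbMol v2 gave energies and coordinates. The computation shows a 6.7 kcal/mol barrier for this step. The blind guess of 6.0 kcal/mol for the barrier ended up 0.7 kcal/mol too low. Where does the step finish? It comes out with a reaction energy of -28.1 kcal/mol between the two end minima. The path was traced from one initial conformer. The potential was trained to match ωB97M-V with def2-TZVPD.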